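Which groups sit on the reacting atoms? Start with one member as drawn: `COC(=O)[N:5]=[N+:2]=[N-:9].C[Se][CH:7]=[CH2:3]>>COC(=O)[N:5]1[N:2]=[N:9][CH2:3][C@@H:7]1[Se]C`. The azide `COC(=O)[N:5]=[N+:2]=[N-:9]` is the same in all four members: N5 bears the ester group through its carbonyl carbon, and N2 and N9 continue the chain. On the alkene side, C3 is a bare methylene end in every member, and C7 bears the one group that varies. The labels are the same throughout, and each member has to make the same connections. Two bonds must form, N5-C7 and N9-C3, and the reacting atoms form a ring of five atoms at the transition state. C7-C3 drops to a single bond, and so does N5-N2, as the drawn product `COC(=O)[N:5]1[N:2]=[N:9][CH2:3][C@@H:7]1[Se]C` shows. That ring holds N5, N2, N9, C3 and C7, with the ester group still on N5 and the varied group still on C7.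

What differs, then, and how near to C7 does it stand? In `[CH2:3]=[CH:7][Se]C`, the methylseleno member, selenium itself is bonded to C7 and carries a methyl group. In `[CH2:3]=[CH:7]C(=O)NC`, the methylcarbamoyl member, and in `[CH2:3]=[CH:7]C(=O)C(F)(F)F`, the trifluoroacetyl member, a carbonyl carbon is bonded to C7. That carbonyl carbon bears a nitrogen with a methyl group in the one case and a trifluoromethyl group in the other. In `[CH2:3]=[CH:7]COC`, the methoxymethyl member, a methylene carbon is bonded to C7, and the oxygen stands one atom away from it. That makes three kinds of neighbour for C7: selenium, a carbonyl carbon and a methylene carbon.

What did a blind forecast make of these drawings? The forecaster reasoned that the ester on N5 would pull density out of the azide, and that such a partner would be helped most by an alkene with an electron-rich pi bond. It expected that the methylseleno member would have the lowest barrier, because the selenium lone pair should feed density toward the azide. The forecaster judged that the trifluoroacetyl member would come second, because N9 should keep nucleophilic character and reach an electron-poor C3 easily. It thought that the methylcarbamoyl member would come third, because its amide nitrogen should push density back into the carbonyl and leave the alkene less activated. The forecaster expected that the methoxymethyl member would have the highest barrier, because its group would neither donate into the pi system nor withdraw from it.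

Three things have to be known before anything can be said about those four places: on what footing the energies stand, how the barriers line up, and what else changes from member to member. A sceptic asks for the footing at the outset: what follows is electronic energy at ωB97M-V/def2-TZVP on geometries from B3LYP-D3(BJ)/def2-SVP in the gas phase wherever nothing else is named, with each barrier counted from the separated molecules. For the atoms and bonds, by bond order is meant the Wiberg bond order in the IAO basis, by charge the IAO charge, at B3LYP-D3(BJ)/def2-SVP.

The barriers themselves come next. The blind forecast that the barriers would rise in the order the methylseleno member, the trifluoroacetyl member, the methylcarbamoyl member and the methoxymethyl member does not hold: in rising order of the barrier in electronic energy above the separated molecules at ωB97M-V/def2-TZVP//B3LYP-D3(BJ)/def2-SVP in the gas phase: the methylcarbamoyl member, 17.4 kcal/mol, and the methoxymethyl member, 18.1 kcal/mol, about the same; the trifluoroacetyl member, 19.4 kcal/mol; the methylseleno member, 20.9 kcal/mol. How wide is the whole spread? The four barriers cover a range of 3.5 kcal/mol between the lowest and the highest value of the barrier in electronic energy above the separated molecules at ωB97M-V/def2-TZVP//B3LYP-D3(BJ)/def2-SVP in the gas phase in the series.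

A barrier is one number per member, and one number alone says nothing about what travels with it. The candidates have to be taken one at a time. Take the energy between the two ends of each reaction. In rising order of the reaction energy in electronic energy between the separate, relaxed molecules of the two sides at ωB97M-V/def2-TZVP//B3LYP-D3(BJ)/def2-SVP in the gas phase: the methoxymethyl member, -34.0 kcal/mol, and the methylcarbamoyl member, -33.8 kcal/mol, about the same; the methylseleno member, -30.5 kcal/mol; the trifluoroacetyl member, -27.9 kcal/mol. Does the reaction energy go along with the barrier here? Among the four members, in four of the five pairs that differ in both, the lower barrier in electronic energy above the separated molecules at ωB97M-V/def2-TZVP//B3LYP-D3(BJ)/def2-SVP in the gas phase goes with the lower reaction energy between the separate, relaxed molecules of the two sides, in the other one with the higher.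

Next comes the geometry of the saddle point. How far has the reaction come there? The transition state is early in all four members. Each member has two distances to give. N9-C3 at the transition state of the methylseleno member, 2.06 Å, is shorter than N5-C7, 2.23 Å. N5-C7 at the transition state of the trifluoroacetyl member, 2.16 Å, is longer than N9-C3, 2.00 Å. The optimised structures of the remaining members have 2.20 Å for N5-C7 and 2.10 Å for N9-C3 at the transition state of the methoxymethyl member and 2.20 Å for N5-C7 and 2.10 Å for N9-C3 at the transition state of the methylcarbamoyl member. Which single distance can be followed across all four? Take the one that reaches the methylene end. Across the series, in rising order of the length of N9-C3 at the transition state: the trifluoroacetyl member, 2.00 Å; the methylseleno member, 2.06 Å; the methoxymethyl member, 2.10 Å, and the methylcarbamoyl member, 2.10 Å, about the same. And the N9-C3 distance at the transition state: does it go with the barrier? Among the four members, in four of the five pairs that differ in both, the lower barrier in electronic energy above the separated molecules at ωB97M-V/def2-TZVP//B3LYP-D3(BJ)/def2-SVP in the gas phase goes with the longer N9-C3 distance at the transition state, in the other one with the shorter.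

Now the charges, atom by atom. What does N5 carry? The calculation has -0.25 e on N5 at the transition state of the methylseleno member and -0.23 e on N5 at the transition state of the methoxymethyl member. The other pair comes with -0.23 e on N5 at the transition state of the methylcarbamoyl member and -0.21 e on N5 at the transition state of the trifluoroacetyl member. At the terminal nitrogen, in rising order of the charge on N9 at the transition state: the methylseleno member, -0.13 e; the methoxymethyl member, -0.10 e, and the methylcarbamoyl member, -0.10 e, and the trifluoroacetyl member, -0.10 e, about the same. What about the methylene end? Here the structures carry -0.29 e on C3 at the transition state of the methylseleno member and -0.29 e on C3 at the transition state of the methoxymethyl member. Beside these stand -0.26 e on C3 at the transition state of the methylcarbamoyl member and -0.24 e on C3 at the transition state of the trifluoroacetyl member. One atom remains, the carbon that carries the varied group. In rising order of the charge on C7 at the transition state: the methylseleno member, -0.22 e; the trifluoroacetyl member, -0.15 e; the methylcarbamoyl member, -0.12 e; the methoxymethyl member, -0.07 e. Does the charge on C7 go with the barrier? Among the four members, in every pair that differs in both, the lower barrier in electronic energy above the separated molecules at ωB97M-V/def2-TZVP//B3LYP-D3(BJ)/def2-SVP in the gas phase goes with the less negative charge on C7 at the transition state.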